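`CC[C:5](=[CH2:2])[CH:3]=[O:7].C1[CH:8]=[CH:1]1>>CC[C:5]1=[CH:3][O:7][C@H:1]2C[C@H:8]2[CH2:2]1`

`Cl[C:5](=[CH2:2])[CH:3]=[O:7].C1[CH:8]=[CH:1]1>>Cl[C:5]1=[CH:3][O:7][C@H:1]2C[C@H:8]2[CH2:2]1`

As drawn, from left to right, either reaction is a hetero-Diels-Alder reaction of a heterodiene with an alkene.

In both the ethyl member and the chloro member, cyclopropene is the alkene: a three-membered ring of C8, C1 and one methylene carbon, with C8 and C1 doubly bonded. Its partner in each case is an unsaturated aldehyde, whose four-atom heterodiene runs from the terminal methylene carbon C2 through C5 and the aldehyde carbon C3 to the oxygen O7. Two bonds form, C2-C8 and O7-C1, and no bond breaks. C2-C5 drops to a single bond, C3-O7 drops to a single bond, C8-C1 drops to a single bond, and C5-C3 rises to a double bond. The one change between the members is the group on C5: an ethyl group in the ethyl member, a chlorine atom in the chloro member. C5 forms no new bond; it is directly attached to C2, an end of the heterodiene. Each product is bicyclic: a six-membered oxygen ring, closed through C5, C3, O7, C1, C8 and C2, shares C1 and C8 with the three-membered ring.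

The geometries come from B3LYP-D3(BJ)/def2-SVP for both kinds of energy, the harmonic frequencies from the same level; the level B3LYP-D3(BJ)/def2-SVP and the gas phase apply to every barrier here; a barrier means, for both members, the height above the separated molecules; gaps of 1.0 kcal/mol or less are left uncalled; a free energy here means 298.15 K and an ideal gas at 1 atm for every molecule; two freely moving molecules have become one body at the saddle point, which trades translation and rotation for vibration, and the free energy counts this trade where the electronic energy does not.

The barriers in electronic energy are 8.3 kcal/mol for the ethyl member and 4.6 kcal/mol for the chloro member, a gap of 3.7 kcal/mol with the chloro member as the lower.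

In free energy, the ethyl member has a barrier of 21.9 kcal/mol and the chloro member one of 18.8 kcal/mol; the gap is 3.1 kcal/mol, and the lower barrier is the chloro member's.

The change from electronic energy to free energy moves the ethyl member's barrier by +13.6 kcal/mol and the chloro member's by +14.2 kcal/mol: the gap (the chloro member's barrier less the ethyl member's) goes from -3.7 kcal/mol to -3.1 kcal/mol and so moves by 0.6 kcal/mol.

Among 110 counted pairs that 138 reactions of the class form, the sizes of the moves have these medians: 14.5 kcal/mol for a barrier, 0.2 kcal/mol for a gap; for eight of ten gaps the move is 0.4 kcal/mol or less; the order that is called in electronic energy, in 65 pairs, stands in free energy in 64, is turned round in none and is too close to call in 1; this pair is one of those counted.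

With a further pair of the class in view, the gap in electronic energy carries over to free energy as it is, within 0.4 kcal/mol in eight cases of ten; a single barrier is another matter: its median move, 14.5 kcal/mol, is at least twice the gap's, 0.2 kcal/mol; none of these numbers says how accurate the harmonic treatment is.

The gap of this pair moves by 0.6 kcal/mol, which lies beyond the 0.4 kcal/mol that covers eight cases of ten; the chloro member has the lower barrier in electronic energy and in free energy alike: the order holds.

How often such an estimate holds was counted on some computed cases of the class; for further cases it may hold less often.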